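At the reactant end of the path lie two partners, and the reading starts with what each one carries. The first is `C/[N+:5]([O-:6])=[CH:9]/c1cccs1`. Its N5 bears a methyl group and the formal positive charge, O6 is bonded to N5 and bears the formal negative charge, and C9 is doubly bonded to N5 and carries one hydrogen and a five-membered ring that holds a sulfur atom. The second is `C[C:3](CC#N)=[CH2:2]`. Its C2 is a methylene end, doubly bonded to C3, and C3 carries a methyl group and a methylene arm that ends in the cyano group.

Drawn as a whole, the step is `C/[N+:5]([O-:6])=[CH:9]/c1cccs1.C[C:3](CC#N)=[CH2:2]>>C[N:5]1[O:6][CH2:2][C@:3](C)(CC#N)[C@@H:9]1c1cccs1`. As drawn, from left to right, this step is a 1,3-dipolar cycloaddition of a nitrone to an alkene. Reading across the arrow, two bonds form: C9-C3 and O6-C2. C9-N5 drops to a single bond, and C3-C2 drops to a single bond. The five atoms N5, O6, C2, C3 and C9 close into a ring in the product, `C[N:5]1[O:6][CH2:2][C@:3](C)(CC#N)[C@@H:9]1c1cccs1`, where N5 keeps its methyl group and the formal charges on N5 and O6 are gone. At the transition state the reacting atoms form a ring of five atoms, and the path is endo, with the methyl group on C3 as the reference group.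

Following the path needs two conventions. Unless something else is named, an energy here is an electronic energy at B3LYP-D3(BJ)/def2-SVP in the gas phase, and a barrier is counted from the complex of the two partners. The charges are IAO charges and the bond orders are of Wiberg's kind, in the IAO basis. The atoms to watch on the way up are the pairs C9 with C3 and O6 with C2. 50% into the stretch of the path in which the bonds change, the electronic energy at B3LYP-D3(BJ)/def2-SVP in the gas phase stands at 24.8 kcal/mol above the complex of the two partners; C9-C3 is 2.23 Å long (bond order 0.36), O6-C2 is 2.00 Å long (0.41).

Where does the transition state lie? The transition state lies at 54% of the stretch of the path in which the bonds change. Computed, the climb to this saddle point comes to a barrier of 25.1 kcal/mol in electronic energy above the complex of the two partners at B3LYP-D3(BJ)/def2-SVP in the gas phase, and beside it stands a barrier of 27.6 kcal/mol in electronic energy above the complex of the two partners at ωB97M-V/def2-TZVP//B3LYP-D3(BJ)/def2-SVP in the gas phase.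

How far have the two forming bonds come at this saddle point? The two forming bonds have made 46% of their change in bond order at the transition state, on average: by that measure (under 40% early, over 60% late) it is central; where it lies on the way, in per cent of the stretch, is another measure.

Do C9-C3 and O6-C2 change together, or one after the other? Along the path O6-C2 and C9-C3 change together. At the transition state, O6-C2 and C9-C3 are about equally far along. The path runs in one stage.

At what point of the stretch is each new bond half changed? C9-C3 is half changed at 58% of the stretch of the path in which the bonds change, and O6-C2 is half changed at 55% of that stretch.

Then the same four atoms come up again, C9 with C3 and O6 with C2. 97% into the stretch of the path in which the bonds change, the electronic energy at B3LYP-D3(BJ)/def2-SVP in the gas phase stands at 1.6 kcal/mol above the complex of the two partners; C9-C3 is 1.72 Å long (bond order 0.86), O6-C2 is 1.53 Å long (0.90). At 97% of that stretch the path is not yet at its end: the energy there lies 7.4 kcal/mol above the minimum at the product end of the path. The calculation gives a -5.8 kcal/mol reaction energy in electronic energy between the minima at the two ends of the path at B3LYP-D3(BJ)/def2-SVP in the gas phase.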